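Question: for the step `C/[C:1](O)=[C:9](\N)[O:6][OH:3]>>C[C@H:1](O)/[C:9](N)=[O+:6]\[O-:3]`, how high is the barrier, how long are the two bonds to the moving hydrogen at the saddle point, and where on the path does that saddle point lie?

The forecaster thought at once of a hydrogen shift inside one molecule. In the reactant `C/[C:1](O)=[C:9](\N)[O:6][OH:3]` the hydrogen H3 sits on the terminal oxygen O3 of the hydroperoxide group. That group hangs by O6 on C9, the carbon that also carries the amino group. C9 is drawn with a double bond to C1, and C1 carries the methyl and the hydroxyl group. In the product `C[C@H:1](O)/[C:9](N)=[O+:6]\[O-:3]` the hydrogen is on C1. As drawn, O3-H3 breaks and C1-H3 forms. C9-C1 drops to a single bond and C9-O6 rises to a double bond, which leaves a formal positive charge on O6 and a formal negative charge on O3. The reacting atoms H3, O3, O6, C9 and C1 close a ring of five atoms at the transition state.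

The forecaster reasoned that the neutral reactant would be a comfortable closed-shell species. The forecaster judged that the charge-separated product would lie above it in energy, and it reasoned that the amino group on C9 would soften this cost without removing it. The forecaster argued further that the hydrogen could not lie on a straight line between O3 and C1 inside so small a ring, and it thought that this would add to the barrier beyond the cost of the reaction itself. Since the forecaster pictured an energy-consuming step, it expected a late saddle point. The new bond to carbon should then already be fairly short and the old bond to oxygen should be considerably stretched. The hydrogen was expected to stand closer to the carbon than an even transfer would put it.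

Now the calculation, beginning with the geometry. The hydrogen starts with O3-H3 measuring 0.97 Å at the reactant end of the path, and the optimised saddle point has O3-H3 measuring 1.31 Å at the transition state. For this breaking bond, the forecast of 1.28 Å for O3-H3 came out 0.03 Å too short, which counts as a hit. On the carbon side the saddle point shows C1-H3 measuring 1.41 Å, and the path ends with C1-H3 measuring 1.11 Å at the product end of the path. The blind forecast of 1.32 Å for C1-H3 at the transition state came out 0.09 Å too short, which counts as a hit. The motion across the saddle point carries a single imaginary frequency of 1536i cm-1. Within that mode, O3-H3 makes up 56% of the stretching of the two forming and breaking bonds in the imaginary mode, and C1-H3 makes up 44% of the stretching of the two forming and breaking bonds in the imaginary mode.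

Next comes the height of the saddle point, and a convention is needed for it: barriers are counted from the minimum at the reactant end of the path; unless something else is named they are given in electronic energy, in the gas phase, at ωB97M-V/def2-TZVP//B3LYP-D3(BJ)/def2-SVP. Two other functionals on the same geometries frame the answer. One yields a barrier of 30.0 kcal/mol in electronic energy above the minimum at the reactant end of the path at B3LYP-D3(BJ)/def2-SVP in the gas phase. The other yields a barrier of 33.4 kcal/mol in electronic energy above the minimum at the reactant end of the path at M06-2X/def2-TZVP//B3LYP-D3(BJ)/def2-SVP in the gas phase. The reference value for the step is a barrier of 31.4 kcal/mol in electronic energy above the minimum at the reactant end of the path at ωB97M-V/def2-TZVP//B3LYP-D3(BJ)/def2-SVP in the gas phase. On the height, the blind forecast of 32.0 kcal/mol for the barrier in electronic energy above the minimum at the reactant end of the path at ωB97M-V/def2-TZVP//B3LYP-D3(BJ)/def2-SVP in the gas phase came out 0.6 kcal/mol too high, which counts as a hit.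

The remaining part of the question is how far the bonds have changed at the saddle point. Throughout, by bond order is meant the Wiberg bond order in the IAO basis, by charge the IAO charge, at B3LYP-D3(BJ)/def2-SVP. The hydrogen is bound on its two sides with an O3-H3 bond order of 0.41 at the transition state and a C1-H3 bond order of 0.44. The heavy-atom frame of the ring shows a C9-C1 bond order of 1.21 and a C9-O6 bond order of 1.18. Expressed as progress, O3-H3 has covered 52% of the way to its product bond order, while C1-H3 has covered 49% of the way to its product bond order. For the pair, the two forming and breaking bonds have made 51% of their change in bond order on average. As to the place of the saddle point on the path, the blind forecast that the transition state would be late does not hold: the saddle point is central.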